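On seeing this step, the forecaster thought of its substituents before anything else. The step as drawn is `C[Si](C)(C)[C:8]1=[CH:9][CH2:1][S:6](=O)(=O)[C@H:4]1C>>C[Si](C)(C)/[C:8](=[CH:4]\C)[CH:9]=[CH2:1].O=[S:6]=O`. As drawn, from left to right, this step is a cheletropic loss of sulfur dioxide from a 3-sulfolene to a diene.

The ring holds five atoms: S6, C1, C9, C8 and C4. S6 carries two oxygen atoms, C8 carries the trimethylsilyl group, C4 carries a methyl group and C1 is a methylene carbon. C4-S6 and C1-S6 break, which frees the sulfur with its two oxygen atoms. C4-C8 and C9-C1 rise to double bonds, and C8-C9 drops to a single bond.

The forecaster reasoned that the methyl group on C4 would stabilise any partial radical or cationic character at that carbon. It reasoned that the neighbouring silyl group on C8 would push the same bond further along. The forecaster argued that the unsubstituted C1 would keep its bond to sulfur a little behind. Both bonds were expected to be clearly stretched at the transition state, with C4-S6 the longer of the two. The forecaster judged that the transition state would be central. The forecaster reasoned that the barrier would be eased by the departure of a stable small molecule and by the growing conjugation of the diene. It expected the silyl and methyl groups to ease it a little further.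

Now the calculation. The optimised reactant has C4-S6 measuring 1.86 Å at the reactant end of the path and C1-S6 measuring 1.84 Å. At the saddle point, the ring carbon bearing the methyl group shows C4-S6 measuring 2.23 Å at the transition state. The forecast of 2.55 Å for C4-S6 was 0.32 Å too long. The methylene end of the ring shows C1-S6 measuring 2.41 Å. The forecast of 2.35 Å for C1-S6 was 0.06 Å too short, which counts as a hit. C4-S6 at the transition state, 2.23 Å, is shorter than C1-S6, 2.41 Å. The forecast that C4-S6 would be the longer of the two, with C1-S6 a little behind, does not hold.

A second measure of the bonds comes from the electrons: the bond orders are of Wiberg's kind, in the IAO basis and the charges are IAO charges, at B3LYP-D3(BJ)/def2-SVP. The bond order of C4-S6 at the transition state, 0.38, is larger than that of C1-S6, 0.30. In the carbon chain that becomes the diene, the saddle point shows C4-C8 with a bond order of 1.32 at the transition state, C9-C1 with a bond order of 1.43 and C8-C9 with a bond order of 1.46. The sulfur atom has a charge of 1.89 e on S6 at the reactant end of the path beside a charge of 1.50 e on S6 at the transition state. The methyl-bearing carbon has a charge of -0.27 e on C4 at the reactant end of the path beside a charge of -0.15 e on C4 at the transition state. The methylene carbon has a charge of -0.44 e on C1 at the reactant end of the path beside a charge of -0.32 e on C1 at the transition state.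

Turning to the position of the saddle point along the path, C4-S6 stands at 51% of its change in bond order, and C1-S6 stands at 61% of its change in bond order. The two breaking bonds have made 56% of their change in bond order on average. The blind forecast that the transition state would be central holds: the saddle point is central.

The energetic side remains. The level is ωB97M-V/def2-TZVP//B3LYP-D3(BJ)/def2-SVP in the gas phase and the energies are given in electronic energy, unless something else is named; a barrier is counted from the minimum at the reactant end of the path. The overall step comes with a 16.4 kcal/mol reaction energy in electronic energy between the minima at the two ends of the path at ωB97M-V/def2-TZVP//B3LYP-D3(BJ)/def2-SVP in the gas phase. The climb to the saddle point comes out as a barrier in electronic energy above the minimum at the reactant end of the path at ωB97M-V/def2-TZVP//B3LYP-D3(BJ)/def2-SVP in the gas phase that comes to 34.4 kcal/mol. The blind forecast of 33.0 kcal/mol for the barrier in electronic energy above the minimum at the reactant end of the path at ωB97M-V/def2-TZVP//B3LYP-D3(BJ)/def2-SVP in the gas phase was 1.4 kcal/mol too low, which counts as a hit.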